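`COC(=O)[C:1]1=[C:3](C(F)(F)F)[O:8][C:10](=[O:9])[C:2]1=[O:6]`

How does this ring give up carbon monoxide, and what is each labelled atom bonded to at the end?

Let's begin with the groups on the drawing: C1 carries a methyl ester group, C3 carries a trifluoromethyl group, and two ring carbons carry a carbonyl oxygen each, O6 on C2 and O9 on C10: `COC(=O)[C:1]1=[C:3](C(F)(F)F)[O:8][C:10](=[O:9])[C:2]1=[O:6]>>COC(=O)[C:1]([C:3](C(F)(F)F)=[O:8])=[C:2]=[O:6].[C-:10]#[O+:9]`.

As drawn, from left to right, this step is a loss of carbon monoxide from a furan-2,3-dione to an alpha-oxoketene.

Now let's take it atom by atom. The starting molecule is a ring of five atoms, read in the order C1, C3, O8, C10, C2 and back to C1. C1 and C3 share the ring's carbon-carbon double bond, and C3 also holds the ring oxygen O8. C10 is the carbonyl carbon of a cyclic ester, with O8 on one side and the ketone carbon C2 on the other. Two bonds break, O8-C10 and C10-C2, and both of them end at C10. Their loss opens the ring and sets C10 free with O9 as carbon monoxide. C10-O9 is drawn double in the ring and triple in carbon monoxide, which has a negative formal charge on C10 and a positive one on O9. In the open chain, O8-C3 rises to a double bond, and C3 is a ketone carbon bearing the trifluoromethyl group. C1-C3 drops to a single bond. C2-C1 rises to a double bond, and C2 has just two neighbours, C1 and O6, as the central carbon of the ketene.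

One level serves throughout, B3LYP-D3(BJ)/def2-SVP, and the energies are electronic; no structure was relaxed in a solvent model: each such model acts on the gas-phase geometries as they are; each barrier stands above the reactant at its lowest located minimum. For this step a barrier of 23.9 kcal/mol in the gas phase stands beside one of 25.0 kcal/mol in a conductor-like polarizable continuum model of toluene; the shift with the change of medium is +1.1 kcal/mol. Taking the 368 counted steps of the class together, the same change of medium shifts the barrier by +1.7 kcal/mol in the median, and by +0.9 kcal/mol to +2.0 kcal/mol in eight of ten; this step is one of the counted; it lies within that span. If a further step of this class is in question, the barrier in the conductor-like model of toluene is estimated as the one in the gas phase plus 1.7 kcal/mol, in most cases within 0.8 kcal/mol, the farthest that the span runs from its median; no error of a continuum model is in that margin, only the spread of the shift. For the step at hand, 23.9 kcal/mol plus 1.7 kcal/mol gives 25.6 kcal/mol; the barrier computed in the conductor-like model of toluene is 25.0 kcal/mol; the gap, 0.6 kcal/mol, lies inside the margin; with nothing added the gap would be 1.1 kcal/mol.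

How often such an estimate holds was counted on some computed cases of the class; for further cases it may hold less often.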